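An ethyl ester on a five-membered thiazole ring and a benzene ring carrying two chlorines flank the moving part of this molecule, and a pyridine ring hangs from the far side of the thiazole: `[cH:9]1[c:4]([c:3](c(cc1)Cl)[Cl:1])-[c:6]1[c:7](C(OCC)=[O:2])sc([n:5]1)-c1ccncc1`. OrbMol v2 (a neural network potential) produced coordinates and energies. Around C6-C4, C7 bears an acyl carbon, N5 is bare, C3 bears a chlorine and C9 bears a hydrogen. The thiazole ring joins the bond through C6, which lies between N5 and C7, and the benzene ring joins it through C4, which lies between C3 and C9. O2 is the carbonyl oxygen of the ester, Cl1 is the chlorine on the benzene ring nearest the bond, and the second chlorine sits on the next ring carbon beyond C3. What happens here is a rotation about the bond between two aromatic rings, by way of the flat form. All bonds stay in place, and the start and end carry the same drawing.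

The drawing leaves several questions open. Which atoms of the two rings pass each other as the rings go through the plane? How far from each other do the ring planes stand at the three points? How near does the ester oxygen come to the hydrogen on C9, and how near does N5 come to the chlorine? Does the bond about which the rings turn change in length, and does the angle at C4 open or stay put? How large is the barrier, and do the two ends lie level?

At the saddle point C7 faces C9 and N5 faces C3. The angle between the two ring planes reads 3° at the saddle point, against about 80° before the turn and about 75° after the turn. The dihedral angle C7-C6-C4-C3 is 174° at the saddle point. Two contacts mark this geometry, one on each edge of the molecule. At the saddle point, where C7 meets C9, O2···H9 is down to 1.96 Å. Where N5 passes C3, the nearest approach is N5···Cl1 at 2.82 Å. The frame around the turning bond comes next. C6-C4 runs from 1.48 Å before the turn to 1.49 Å in the transition structure and to 1.48 Å after the turn. The potential was trained to match ωB97M-V/def2-TZVPD. The angle C6-C4-C9 moves from 120° through 119° at the transition state to 120°. The energies complete the picture. Values are gas-phase electronic energy, counted from the first minimum. The passage from one minimum to the other goes over an 11.5 kcal/mol barrier. The path was traced from a single initial conformer. End minus start comes to 0.0 kcal/mol, and the two count as level. Only this passage was computed, not the one that brings C7 past C3.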